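`C[C:4]1(C)[O:8][CH:1]=[C:2]1C(=O)C(F)(F)F>>C[C:4](C)=[C:2](C(=O)C(F)(F)F)[CH:1]=[O:8]`

`C[C:4]1(C)[O:8][CH:1]=[C:2]1Cl>>C[C:4](C)=[C:2](Cl)[CH:1]=[O:8]`

The two reactions shown share their class: either one, taken from left to right as drawn, is a four-electron ring opening of a 2H-oxete.

The single change between the two structures is the group on C2: the trifluoroacetyl member carries a trifluoroacetyl group there, and the chloro member carries a chlorine atom. The left-hand side of each member is a four-membered ring of one oxygen and three carbons. Its atoms run C1, C2, C4, O8 and back to C1, with a double bond at C1-C2 and two methyl groups on C4. The right-hand side of each member is an open chain with an aldehyde group, whose carbon is C1, attached to C2. O8-C4 breaks, and the ring is gone. O8-C1 rises to a double bond, which is the carbonyl of the aldehyde. C2-C4 rises to a double bond, and C1-C2 drops to a single bond. The changed group stands directly on C2 on both sides, an atom whose bonds change. On the left it is on a ring carbon; on the right it is on one end of the C2-C4 double bond. The trifluoroacetyl group is joined to C2 through its carbonyl carbon, and the chlorine is joined directly.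

Reaction energies are ranked with their signs, the more negative being the lower, and not ranked at 1.0 kcal/mol or less apart; one definition serves both members: right-hand side less left-hand side, taken between the reactant and the product, each at its lowest located minimum; the same structures, those optimised in the gas phase, are used in both media; neither the kind of energy nor the level changes: each number is an electronic reaction energy at B3LYP-D3(BJ)/def2-SVP.

Taken in the gas phase, the reaction energy is -13.3 kcal/mol in the trifluoroacetyl member's case and -27.1 kcal/mol in the chloro member's: a difference of 13.8 kcal/mol, and the chloro member lies lower.

The trifluoroacetyl member's reaction energy in a conductor-like polarizable continuum model of toluene amounts to -13.4 kcal/mol, the chloro member's to -27.4 kcal/mol; the difference comes to 14.0 kcal/mol, and the lower value belongs to the chloro member.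

The difference, the chloro member's reaction energy less the trifluoroacetyl member's, is itself a reaction energy: that of a formal exchange, the chloro member's reaction run forwards and the trifluoroacetyl member's run backwards.

Putting the conductor-like model of toluene in place of the gas phase shifts the trifluoroacetyl member's reaction energy by -0.1 kcal/mol and the chloro member's by -0.3 kcal/mol; the difference between the two changes by 0.2 kcal/mol, from -13.8 kcal/mol to -14.0 kcal/mol.

The count for this class covers 368 pairs built from 264 reactions: this change of medium shifts a reaction energy by 0.5 kcal/mol and the difference within a pair by 0.3 kcal/mol, median sizes; in eight pairs out of ten the difference changes by at most 0.6 kcal/mol; ranking is possible in the gas phase for 303 pairs: in the conductor-like model of toluene the ranking comes out the same in 295, opposite in none, too close to call in 8; this pair was itself counted.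

If the pair is a new one of this class, take the difference as it stands in the gas phase and use that value in the conductor-like model of toluene: eight pairs out of ten stay within 0.6 kcal/mol; in 295 of the 303 ranked pairs the lower member stays the same; single reaction energies are shifted more, but less than twice as much: 0.5 kcal/mol against 0.3 kcal/mol in the median; agreement between the two settings is counted; the accuracy of the continuum model is a separate matter.

This pair: a change of 0.2 kcal/mol in the difference, within the 0.6 kcal/mol that covers eight pairs in ten; the chloro member stays the lower member, in the gas phase and in the conductor-like model of toluene.

How often such an estimate holds was counted on some computed cases of the class; for further cases it may hold less often.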